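I start with what is drawn. The dipole `C=C[C:4]#[N+:9][O-:2]` has a vinyl group on C4, then N9, then O2 with its formal negative charge. The alkene `[CH2:3]=[C:5](F)C(=O)OC` carries a fluorine and a methyl ester group on C5, and C3 is a plain methylene end. C4-C5 forms and O2-C3 forms. That closes a ring of five atoms in `C=C[C:4]1=[N:9][O:2][CH2:3][C@:5]1(F)C(=O)OC`, and C5 ends up bonded to four non-hydrogen neighbours.

What would I expect before any number? The forecaster reasoned that the ester and the fluorine should make the alkene a good partner for the dipole carbon. It reasoned that the two groups on C5 would push the barrier somewhat above that of a bare alkene. For the reaction energy, the forecaster argued that two new sigma bonds replace two pi bonds, so the step should release a good deal of energy. It thought the fluorine would take a bit of that release away.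

Now I need an energy, and a convention comes with it: barriers are counted from the separated molecules; unless something else is named they are given in electronic energy, in the gas phase, at ωB97M-V/def2-TZVP//B3LYP-D3(BJ)/def2-SVP. For this saddle point the calculation gives a barrier of 13.9 kcal/mol in electronic energy above the separated molecules at ωB97M-V/def2-TZVP//B3LYP-D3(BJ)/def2-SVP in the gas phase. On the height of the climb, the blind forecast of 12.0 kcal/mol for the barrier in electronic energy above the separated molecules at ωB97M-V/def2-TZVP//B3LYP-D3(BJ)/def2-SVP in the gas phase came out 1.9 kcal/mol too low, which counts as a hit. The blind forecast of -41.0 kcal/mol for the reaction energy in electronic energy between the separate, relaxed molecules of the two sides at ωB97M-V/def2-TZVP//B3LYP-D3(BJ)/def2-SVP in the gas phase came out 5.7 kcal/mol too high.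

Next I change the kind of energy, one step at a time. Zero-point energy is the vibrational energy that a molecule keeps even in its lowest vibrational state. Going from electronic energy to electronic energy with zero-point energy at B3LYP-D3(BJ)/def2-SVP in the gas phase moves the barrier, counted from the separated molecules, by 0.8 kcal/mol, which counts as about the same. Enthalpy comes next: going from electronic energy to enthalpy at B3LYP-D3(BJ)/def2-SVP in the gas phase moves the barrier, counted from the separated molecules, by 0.2 kcal/mol, which counts as about the same. Then free energy, and here going from electronic energy to free energy (harmonic, 1 atm) at B3LYP-D3(BJ)/def2-SVP in the gas phase raises the barrier, counted from the separated molecules, by 13.9 kcal/mol. I treat the low modes after Grimme and arrive at a barrier of 28.2 kcal/mol in free energy (low modes after Grimme, 1 atm) above the separated molecules at ωB97M-V/def2-TZVP//B3LYP-D3(BJ)/def2-SVP in the gas phase. I change the standard state as well, and the same saddle point has a barrier of 26.3 kcal/mol in free energy (low modes after Grimme, 1 M) above the separated molecules at ωB97M-V/def2-TZVP//B3LYP-D3(BJ)/def2-SVP in the gas phase.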